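Five atoms make up the ring in which the bonds change in `C[C:8]1=[N+:2]([O-:7])CCC1.CC(=O)[C:4](C)=[CH2:5]>>CC(=O)[C@:4]1(C)[O:7][N:2]2CCC[C@@:8]2(C)[CH2:5]1`. Three of them, O7, N2 and C8, belong to `C[C:8]1=[N+:2]([O-:7])CCC1`, and the other two, C5 and C4, are the double-bonded carbons of `[CH2:5]=[C:4](C)C(C)=O`. C8 carries a methyl group; C4 carries a methyl group and an acetyl group. Two bonds form: C8-C5 and O7-C4. C8-N2 drops to a single bond, and C5-C4 drops to a single bond. The product `CC(=O)[C@@:4]1(C)[CH2:5][C@:8]2(C)CCC[N:2]2[O:7]1` holds the new ring beside the ring of N2 and C8, which stays intact. The step drawn here, read from left to right, is a 1,3-dipolar cycloaddition of a nitrone to an alkene. With acetyl as the reference group, the transition state is exo and s-cis.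

What has to be known before anyone can speak of the barrier of this step? How high is it, from which starting point is it counted, and does the figure stay put when the method changes? A careful reader begins by asking what a quoted energy is an energy of. The setting, unless another is named: electronic energy, ωB97M-V/def2-TZVP//B3LYP-D3(BJ)/def2-SVP, the gas phase, with a barrier measured from the separated molecules. On those terms, the calculation arrives at a barrier of 12.0 kcal/mol at ωB97M-V/def2-TZVP//B3LYP-D3(BJ)/def2-SVP in the gas phase, in electronic energy, above the separated molecules.

Is that starting point the only one available? The two molecules also form a complex, and this minimum stands at the reactant end of the path. From this second zero, the path presents a barrier of 21.8 kcal/mol at ωB97M-V/def2-TZVP//B3LYP-D3(BJ)/def2-SVP in the gas phase, in electronic energy, above the complex of the two partners. How far apart do the two zeros lie? Counted from the complex of the two partners the barrier in electronic energy at B3LYP-D3(BJ)/def2-SVP in the gas phase is 12.9 kcal/mol higher than counted from the separated molecules. One caution: in a basis of this size each partner borrows the other's basis functions once the two are close, which lowers the complex and the transition state by a few kcal/mol against the separated molecules (basis-set superposition).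

Now the method. What happens when the structures are held still and only the energy evaluation is changed? Keeping the structures of the saddle point and of the minima on both sides as B3LYP-D3(BJ)/def2-SVP gave them, the barrier in electronic energy above the separated molecules in the gas phase is 5.5 kcal/mol at B3LYP-D3(BJ)/def2-SVP, 6.3 kcal/mol at B3LYP-D3(BJ)/6-31G(d), 12.5 kcal/mol at B3LYP-D3(BJ)/def2-TZVP, 7.3 kcal/mol at ωB97X-D/def2-SVP and 12.0 kcal/mol at ωB97M-V/def2-TZVP. Each of these values can then be set against the level that produced the geometries. Take a different double-zeta basis: in electronic energy in the gas phase, the change from B3LYP-D3(BJ)/def2-SVP to B3LYP-D3(BJ)/6-31G(d)//B3LYP-D3(BJ)/def2-SVP moves the barrier, counted from the separated molecules, by 0.8 kcal/mol: the two values count as about the same. Take the triple-zeta basis: in electronic energy in the gas phase, the change from B3LYP-D3(BJ)/def2-SVP to B3LYP-D3(BJ)/def2-TZVP//B3LYP-D3(BJ)/def2-SVP raises the barrier, counted from the separated molecules, by 7.0 kcal/mol. Take a change of functional: in electronic energy in the gas phase, the change from B3LYP-D3(BJ)/def2-SVP to ωB97X-D/def2-SVP//B3LYP-D3(BJ)/def2-SVP raises the barrier, counted from the separated molecules, by 1.8 kcal/mol.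

One question remains: where does the step lead? The path shows a -14.2 kcal/mol reaction energy at B3LYP-D3(BJ)/def2-SVP in the gas phase, in electronic energy, between the minima at the two ends of the path. It also shows a -23.0 kcal/mol reaction energy at ωB97M-V/def2-TZVP//B3LYP-D3(BJ)/def2-SVP in the gas phase, in electronic energy, between the minima at the two ends of the path.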